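Structures first. The tert-butyl member is drawn as `CC(C)(C)[C:8](=[CH2:7])[CH2:1][O:2][C:5]#[N:4]>>CC(C)(C)[C:8]([CH2:7][N:4]=[C:5]=[O:2])=[CH2:1]`. The other member starts from `[CH2:7]=[C:8]([CH2:1][O:2][C:5]#[N:4])OC(=O)OC`, with a methoxycarbonyloxy group in the same place. In both reactants, C8 carries the varied group, is double-bonded to C7 and is singly bonded to C1, and C1 holds the cyanate oxygen O2. N4-C7 forms and O2-C1 breaks. C8 belongs to neither of these bonds, and it stands next to both carbons that change partners. As drawn, C1-C8 and O2-C5 rise to double bonds, C8-C7 drops to a single bond and N4-C5 drops from a triple to a double bond. At the transition state the reacting atoms form a ring of six atoms: C1, O2, C5, N4, C7 and C8.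

The forecaster assumed that C8 would carry little of the developing charge. The forecaster reasoned that the group there would act mainly through induction and conjugation. The tert-butyl group should mildly stabilize the partial positive character on the allyl ends as the carbon-oxygen bond stretches. In the other member, the oxygen lone pair should conjugate with the double bond in the reactant, and that conjugation should be partly disrupted at the transition state. The inductive pull of that oxygen would destabilize the allyl fragment as the cyanate oxygen departs. The forecaster concluded that the tert-butyl member would have the lower barrier, and it guessed a figure for the gap.

Read every energy as electronic energy at ωB97M-V/def2-TZVP on geometries from B3LYP-D3(BJ)/def2-SVP in the gas phase unless the sentence names something else, and every barrier as measured from the reactant at its lowest located minimum. The blind forecast that the tert-butyl member would have the lower barrier holds: the barrier in electronic energy above the reactant at its lowest located minimum at ωB97M-V/def2-TZVP//B3LYP-D3(BJ)/def2-SVP in the gas phase for the tert-butyl member, 19.1 kcal/mol, is lower than that for the methoxycarbonyloxy member, 22.0 kcal/mol. Next the size of the gap: the blind forecast of 2.0 kcal/mol for the gap by which the tert-butyl member would lie below the other, both barriers taken in electronic energy above the reactant at its lowest located minimum at ωB97M-V/def2-TZVP//B3LYP-D3(BJ)/def2-SVP in the gas phase, came out 0.9 kcal/mol too small, which counts as a hit. In the calculation, the barrier in electronic energy above the reactant at its lowest located minimum at ωB97M-V/def2-TZVP//B3LYP-D3(BJ)/def2-SVP in the gas phase of the tert-butyl member lies 2.9 kcal/mol below that of the methoxycarbonyloxy member.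

Now the two transition states, bond by bond. Bond orders are Wiberg bond orders in the IAO basis, at B3LYP-D3(BJ)/def2-SVP. C7 stands next to the varied group. Start with the forming bond: N4-C7 at the transition state of the methoxycarbonyloxy member, 2.38 Å, is shorter than that bond at the transition state of the tert-butyl member, 2.42 Å. Both distances, member by member: the tert-butyl member shows 2.42 Å for N4-C7 and 2.04 Å for O2-C1 at the transition state of the tert-butyl member, and the methoxycarbonyloxy member shows 2.38 Å for N4-C7 and 2.02 Å for O2-C1 at the transition state of the methoxycarbonyloxy member. Then the breaking bond and the progress of both bonds: the two members are about the same in the O2-C1 distance, the share of its change in bond order that N4-C7 has made and the share of its change in bond order that O2-C1 has made, all at the transition state. Taking each member on its own, at the transition state of the tert-butyl member, N4-C7 is less advanced than O2-C1. O2-C1 is further along than N4-C7 at the transition state of the methoxycarbonyloxy member. On the position along the path, the transition state is early in both members.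

At the product end of the step, the reaction energy in electronic energy between the reactant and the product, each at its lowest located minimum at ωB97M-V/def2-TZVP//B3LYP-D3(BJ)/def2-SVP in the gas phase for the methoxycarbonyloxy member, -27.6 kcal/mol, is lower than that for the tert-butyl member, -25.9 kcal/mol. One more look at the barriers: the barrier in electronic energy above the reactant at its lowest located minimum at B3LYP-D3(BJ)/def2-SVP in the gas phase for the tert-butyl member, 14.9 kcal/mol, is lower than that for the methoxycarbonyloxy member, 18.9 kcal/mol.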